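The structures of `CCO/[C:9](=[CH:7]\COC[CH:6]=[CH2:1])[CH:3]=[CH2:5]>>CCO[C:9]1=[CH:3][CH2:5][CH2:1][C@@H:6]2COC[C@@H:7]21` place an ethoxy group on C9, and the same carbon carries a vinyl group made of C3 and C5. C9 is double-bonded to C7. C7 bears a tether of two methylene groups around an ether oxygen, and that tether ends at C6, which is double-bonded to the terminal C1. Two bonds form, C7-C6 and C5-C1. C9-C3 rises to a double bond, and C7-C9, C3-C5 and C6-C1 each drop to a single bond. The product holds a six-membered carbocycle fused to a five-membered ring that contains the tether's oxygen. As drawn, from left to right, this step is an intramolecular Diels-Alder reaction. The saddle point on this path is cis.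

From the structures, the forecaster reasoned that the terminal vinyl group was unactivated. The forecaster expected the ethoxy group to help only mildly, by raising the energy of the diene. The forecaster thought that the short tether would organise the reacting ends but would force an asymmetric geometry. The diene would also have to adopt an s-cis arrangement at some cost, and the cis fusion should be comfortable. For the reaction energy, the forecaster reasoned that trading two pi bonds for two sigma bonds should be strongly exothermic. The forecaster expected the new bicyclic framework and a supposed loss of conjugation between the diene and the oxygen to give some of that back, but was mistaken about the oxygen, which stays conjugated in the product's enol ether.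

How high, then, does the saddle point lie? Unless something else is named, an energy here is an electronic energy at ωB97M-V/def2-TZVP on geometries from B3LYP-D3(BJ)/def2-SVP in the gas phase and a barrier is counted from the reactant at its lowest located minimum. The calculation finds a 27.2 kcal/mol barrier at ωB97M-V/def2-TZVP//B3LYP-D3(BJ)/def2-SVP in the gas phase, in electronic energy, above the reactant at its lowest located minimum. On this height, the blind forecast of 24.0 kcal/mol for the barrier in electronic energy above the reactant at its lowest located minimum at ωB97M-V/def2-TZVP//B3LYP-D3(BJ)/def2-SVP in the gas phase came out 3.2 kcal/mol too low.

The path has a starting point of its own, and the count from it comes to a 23.6 kcal/mol barrier at ωB97M-V/def2-TZVP//B3LYP-D3(BJ)/def2-SVP in the gas phase, in electronic energy, above the minimum at the reactant end of the path.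

The level of theory is the remaining choice that this case allows us to examine. Level after level on the same structures (the saddle point and the minima on both sides, from B3LYP-D3(BJ)/def2-SVP), the barrier in electronic energy above the reactant at its lowest located minimum in the gas phase reads 21.9 kcal/mol at B3LYP-D3(BJ)/def2-SVP, 26.4 kcal/mol at M06-2X/6-311+G(d,p), 19.8 kcal/mol at PBE0-D3(BJ)/def2-SVP, 27.7 kcal/mol at ωB97X-D/6-311+G(d,p) and 27.2 kcal/mol at ωB97M-V/def2-TZVP. Three of these readings can be set beside the level that supplied the geometries. In the first comparison, set against B3LYP-D3(BJ)/def2-SVP, M06-2X/6-311+G(d,p)//B3LYP-D3(BJ)/def2-SVP raises the barrier, counted from the reactant at its lowest located minimum, by 4.5 kcal/mol; both barriers are in electronic energy in the gas phase. Next, set against B3LYP-D3(BJ)/def2-SVP, PBE0-D3(BJ)/def2-SVP//B3LYP-D3(BJ)/def2-SVP lowers the barrier, counted from the reactant at its lowest located minimum, by 2.1 kcal/mol; both barriers are in electronic energy in the gas phase. Last, set against B3LYP-D3(BJ)/def2-SVP, ωB97X-D/6-311+G(d,p)//B3LYP-D3(BJ)/def2-SVP raises the barrier, counted from the reactant at its lowest located minimum, by 5.8 kcal/mol; both barriers are in electronic energy in the gas phase.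

The step leads to the bicyclic product `CCOC1=CCC[C@@H]2COC[C@H]12`. The geometry optimisation level yields a -43.6 kcal/mol reaction energy at B3LYP-D3(BJ)/def2-SVP in the gas phase, in electronic energy, between the minima at the two ends of the path. The path ends with a -46.6 kcal/mol reaction energy at ωB97M-V/def2-TZVP//B3LYP-D3(BJ)/def2-SVP in the gas phase, in electronic energy, between the minima at the two ends of the path. The calculation also gives a -44.7 kcal/mol reaction energy at ωB97M-V/def2-TZVP//B3LYP-D3(BJ)/def2-SVP in the gas phase, in electronic energy, between the reactant and the product, each at its lowest located minimum. The blind forecast of -36.0 kcal/mol for the reaction energy in electronic energy between the reactant and the product, each at its lowest located minimum at ωB97M-V/def2-TZVP//B3LYP-D3(BJ)/def2-SVP in the gas phase came out 8.7 kcal/mol too high.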